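`CO[C:2](=[O:9])[N-:5][N+:3]#[C:6]c1cccc(C#N)c1`

What does the group on C6 do to the ring closure `CO[C:2](=[O:9])[N-:5][N+:3]#[C:6]c1cccc(C#N)c1>>CO[c:2]1[o:9][c:6](-c2cccc(C#N)c2)[n:3][n:5]1` when a pentafluorophenyl group stands there in place of the 3-cyanophenyl group, as in `CO[C:2](=[O:9])[N-:5][N+:3]#[C:6]c1c(F)c(F)c(F)c(F)c1F>>CO[c:2]1[o:9][c:6](-c2c(F)c(F)c(F)c(F)c2F)[n:3][n:5]1`?

One bond has to be made, C6-O9, and no bond is drawn as breaking. The carbonyl oxygen O9 bonds to C6, the carbon of the C6-N3 triple bond. The drawing rewrites the atoms between them as well: C6-N3 drops to a double bond, C2-O9 drops to a single bond, and N5-C2 rises to a double bond. The formal charges of the reactant, plus on N3 and minus on N5, are gone in the product. The open chain ends as a five-membered ring.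

The two reactions differ in the aryl group on C6 and in nothing else. C6 is an atom that gains a bond, so the change sits directly on a reacting atom. One ring carries five fluorine atoms, the other a single cyano group.

Three things are open. How high is the barrier in each member? How far has C6-O9 come at each transition state, and what charge does C6 carry there? Where does each step end?

The barriers come first; here the level is ωB97M-V/def2-TZVP//B3LYP-D3(BJ)/def2-SVP in the gas phase, energies are told in electronic energy and a barrier is measured from the minimum at the reactant end of the path, save where something else is named. In the calculation, going from the pentafluorophenyl member to the 3-cyanophenyl member lowers the barrier in electronic energy above the minimum at the reactant end of the path at ωB97M-V/def2-TZVP//B3LYP-D3(BJ)/def2-SVP in the gas phase by 1.4 kcal/mol, from 8.3 kcal/mol to 6.9 kcal/mol.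

Now to the transition states of the two members. The charges are IAO charges and the bond orders are of Wiberg's kind, in the IAO basis, at B3LYP-D3(BJ)/def2-SVP. As to their place on the path, the transition state is early in both members.

C6-O9 is the new bond, and O9 is the atom that brings it in. How far has that bond come, and what charge sits on O9? In the calculation, the two members are about the same in the share of its change in bond order that C6-O9 has made and the charge on O9, all at the transition state.

Turning to C6, the atom that carries the varied group, the charge on C6 at the transition state of the pentafluorophenyl member, 0.16 e, is more negative than that at the transition state of the 3-cyanophenyl member, 0.20 e.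

Both paths end at the ring drawn above, and the reaction energy in electronic energy between the minima at the two ends of the path at ωB97M-V/def2-TZVP//B3LYP-D3(BJ)/def2-SVP in the gas phase for the 3-cyanophenyl member, -34.7 kcal/mol, is lower than that for the pentafluorophenyl member, -26.9 kcal/mol.

A second pair of barriers comes from the geometry step: a barrier for the pentafluorophenyl member of 12.0 kcal/mol in electronic energy above the minimum at the reactant end of the path at B3LYP-D3(BJ)/def2-SVP in the gas phase stands beside a barrier for the 3-cyanophenyl member of 8.8 kcal/mol in electronic energy above the minimum at the reactant end of the path at B3LYP-D3(BJ)/def2-SVP in the gas phase.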